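A: Start from the reactant as drawn, `C1CC1[C@H:1]([CH2:8][CH:3]=[CH2:2])[CH:4]=[CH2:7]`. C1 is a stereocentre that bears three carbon groups: a cyclopropyl ring, the vinyl group made of C4 and C7, and the allyl chain that runs through C8 and C3 to the terminal methylene C2.

B: And the product?

A: `C1CC1/[CH:1]=[CH:4]/[CH2:7][CH2:2][CH:3]=[CH2:8]`. The cyclopropyl ring still sits on C1. C1 is now an alkene carbon, with the trans arrangement written at that double bond.

B: Then list the changes.

A: C8-C1 breaks. C2-C7 forms. C3-C8 rises to a double bond, and so does C1-C4. C2-C3 drops to a single bond, and so does C4-C7. The six reacting carbons make a ring of six atoms at the transition state, in the boat shape.

B: What would one expect from the structures alone?

A: The forecaster reasoned that six electrons moving round one cyclic array should couple bond breaking to bond making. It therefore expected one event, with one transition state and no intermediate. The forecaster thought that the cyclopropyl group on C1 might loosen the breaking bond a little sooner, but it expected that imbalance to stay small. Its guess was that the two sigma bonds would change simultaneously.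

B: And the height of the climb?

A: The forecaster argued that the boat should cost extra over the chair, while the cyclopropyl group at the breaking bond should give some of that back. As for position, the forecaster judged that the geometry would stand about midway between reactant and product, and its guess was central.

B: Conventions, then the path.

A: Two of them: energies are given in electronic energy at B3LYP-D3(BJ)/def2-SVP in the gas phase, unless something else is named, and a barrier is counted from the minimum at the reactant end of the path, and bond orders are Wiberg bond orders in the IAO basis.

B: Where do the two sigma bonds stand at the reactant end of the stretch?

A: The calculation gives a point there: at 2% of the stretch of the path in which the bonds change the electronic energy at B3LYP-D3(BJ)/def2-SVP in the gas phase is 18.0 kcal/mol above the minimum at the reactant end of the path, with C2-C7 at 2.73 Å (bond order 0.03), C8-C1 at 1.69 Å (0.89).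

B: Next I would look at the top. How high is it?

A: The calculation gives a barrier of 38.0 kcal/mol in electronic energy above the minimum at the reactant end of the path at B3LYP-D3(BJ)/def2-SVP in the gas phase. On the same geometries it gives a barrier of 46.3 kcal/mol in electronic energy above the minimum at the reactant end of the path at ωB97M-V/def2-TZVP//B3LYP-D3(BJ)/def2-SVP in the gas phase.

B: What of the estimate?

A: On the height, the blind forecast of 38.0 kcal/mol for the barrier in electronic energy above the minimum at the reactant end of the path at B3LYP-D3(BJ)/def2-SVP in the gas phase came out exactly right, which counts as a hit.

B: Where along the stretch does the top sit?

A: According to the calculation, the transition state lies at 50% of the stretch of the path in which the bonds change. On the position, the blind forecast that the transition state would be central holds: judged by how far the bond changes have come, the transition state is central.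

B: Now the product end. The same two distances are the thing to watch.

A: The calculation places a point there too: at 99% of the stretch of the path in which the bonds change the electronic energy at B3LYP-D3(BJ)/def2-SVP in the gas phase is 15.3 kcal/mol above the minimum at the reactant end of the path, with C2-C7 at 1.67 Å (bond order 0.91), C8-C1 at 2.65 Å (0.03).

B: Does anything interrupt the path between those ends?

A: On the shape of the path, the blind forecast that the path would run in one stage holds: the path has a single stage.

B: That leaves the sequence of the two sigma bonds.

A: On the sequence, the forecast that the two bonds would change together along the path is left without a verdict here.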